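What can be read off before anything is computed? `[CH2:4]=[C:7](Cl)[CH:5]=[O:6]` and `[CH2:4]=[C:7](F)[CH:5]=[O:6]` differ in one group, the halogen on C7, and each meets the same partner, `[CH2:9]=[C:3](OC)OC`. In that partner C3 carries two methoxy groups and C9 is a methylene end. In the halogen compound C7 is bonded to the methylene carbon C4 and to the aldehyde carbon C5, which bears O6. Two bonds form: C4-C3 and O6-C9. The halogen sits on an atom that gains no new bond, directly next to C4, which does. Does a group in that position matter to the barrier? The drawings alone cannot say.

Before any number, the forecaster reasoned that C7 would become carbanion-like at the transition state. It reasoned that lone-pair donation from fluorine would be destabilizing there. The forecaster thought that chlorine would stabilize such a centre better, and that its weaker donation would leave the aldehyde a better acceptor. The forecaster expected the chloro member to have the lower barrier, and it guessed a size for the gap.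

What follows is electronic energy at ωB97M-V/def2-TZVP on geometries from B3LYP-D3(BJ)/def2-SVP in the gas phase wherever nothing else is named, with each barrier counted from the separated molecules. Concerning the order of the two members, the blind forecast that the chloro member would have the lower barrier holds: the barrier in electronic energy above the separated molecules at ωB97M-V/def2-TZVP//B3LYP-D3(BJ)/def2-SVP in the gas phase for the fluoro member, 38.0 kcal/mol, is higher than that for the chloro member, 35.8 kcal/mol. The blind forecast of 2.0 kcal/mol for the gap by which the chloro member would lie below the other, both barriers taken in electronic energy above the separated molecules at ωB97M-V/def2-TZVP//B3LYP-D3(BJ)/def2-SVP in the gas phase, came out 0.2 kcal/mol too small, which counts as a hit.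

What, then, has to be stated for the halogen exchange itself? The barrier in electronic energy above the separated molecules at ωB97M-V/def2-TZVP//B3LYP-D3(BJ)/def2-SVP in the gas phase of the fluoro member lies 2.2 kcal/mol above that of the chloro member.

A barrier alone leaves the structures unseen, and the sceptic's next question is what each transition state looks like. C4-C3 forms at the atom next to C7, while O6-C9 closes at the other end of the diene unit. Both have to be inspected in each member, along with how evenly they form. By bond order is meant the Wiberg bond order in the IAO basis, at B3LYP-D3(BJ)/def2-SVP. With the two members side by side, the two members are about the same in the C4-C3 distance, the O6-C9 distance, the mean share of their change in bond order that the two forming bonds have made and the synchronicity, all at the transition state.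

Where on the path do the two saddle points stand? The transition state is central in both members.

That leaves the far end of the step, the ring products. How do the two compare there? The reaction energy in electronic energy between the separate, relaxed molecules of the two sides at ωB97M-V/def2-TZVP//B3LYP-D3(BJ)/def2-SVP in the gas phase for the chloro member, -30.2 kcal/mol, is lower than that for the fluoro member, -27.9 kcal/mol.

One doubt remains: does the difference in barrier hang on the method used for the energies? The barrier in electronic energy above the separated molecules at B3LYP-D3(BJ)/def2-SVP in the gas phase for the chloro member, 27.2 kcal/mol, is lower than that for the fluoro member, 29.1 kcal/mol.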